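When `[CH2:7]=[N+:5](C)[N-:2]C(=O)C(F)(F)F` meets `C#COCC`, which carbon of the triple bond ends up on N2?

Let us label both molecules and read them slowly: `C[N+:5](=[CH2:7])[N-:2]C(=O)C(F)(F)F` and `CCO[C:9]#[CH:3]`. In the first, C7 is a methylene end, double-bonded to N5. N5 carries a methyl group and a formal positive charge, and it is joined to N2, which carries a formal negative charge and the trifluoroacetyl group. In the second, C9 bears the ethoxy group, C3 bears its hydrogen, and a triple bond joins the two. So we have two reacting ends on one molecule, C7 and N2, and two carbons on the other, and there are two ways of pairing them.

We write one pairing out: `C[N+:5](=[CH2:7])[N-:2]C(=O)C(F)(F)F.CCO[C:9]#[CH:3]>>CCO[C:9]1=[CH:3][CH2:7][N:5](C)[N:2]1C(=O)C(F)(F)F`. Here C7-C3 forms and N2-C9 forms, and the ethoxy-bearing carbon lands on nitrogen. This is the substituted carbon at nitrogen path, with product `CCOC1=CCN(C)N1C(=O)C(F)(F)F`. The other pairing is `C[N+:5](=[CH2:7])[N-:2]C(=O)C(F)(F)F.CCO[C:9]#[CH:3]>>CCO[C:9]1=[CH:3][N:2](C(=O)C(F)(F)F)[N:5](C)[CH2:7]1`. Here C7-C9 forms and N2-C3 forms, and the ethoxy-bearing carbon lands on carbon. This is the substituted carbon at carbon path, with product `CCO[C:9]1=[CH:3][N:2](C(=O)C(F)(F)F)[N:5](C)[CH2:7]1`. Each product holds a five-membered ring. On both paths C7-N5 drops to a single bond and C3-C9 drops to a double bond.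

Three questions go on the board. How far has each new bond come at each transition state? How high does each barrier stand? And what can we say about how the two transition states differ?

We begin with geometry and bond progress, and we fix our yardstick for the progress: the bond orders are of Wiberg's kind, in the IAO basis, at B3LYP-D3(BJ)/def2-SVP.

We start at the saddle point of the substituted carbon at nitrogen path. The optimised structure has 1.91 Å for C7-C3 and 3.20 Å for N2-C9 at the transition state of the substituted carbon at nitrogen path. Turning to bond orders in this structure, C7-C3 has covered 48% of the way to its product bond order, and N2-C9 has covered 7% of the way to its product bond order.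

Now we walk over to the other pairing. Its saddle point shows 2.15 Å for C7-C9 and 2.41 Å for N2-C3 at the transition state of the substituted carbon at carbon path. In bond orders, C7-C9 has covered 32% of the way to its product bond order, and N2-C3 has covered 20% of the way to its product bond order.

Now for the heights. What follows is electronic energy at ωB97M-V/def2-TZVP on geometries from B3LYP-D3(BJ)/def2-SVP in the gas phase, with each barrier counted from the separated molecules, wherever nothing else is named. Both paths start from the same two molecules, and we set their barriers side by side. From the substituted carbon at carbon path to the substituted carbon at nitrogen path the barrier in electronic energy above the separated molecules at ωB97M-V/def2-TZVP//B3LYP-D3(BJ)/def2-SVP in the gas phase goes down by 5.8 kcal/mol, from 12.8 kcal/mol to 7.0 kcal/mol. The substituted carbon at nitrogen path is favoured over the substituted carbon at carbon path, of the paths computed.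

Where do the two transition states stand along their paths? The transition state is early in both paths. Back at the saddle point of the substituted carbon at nitrogen path, which new bond has come further? C7-C3 is further along than N2-C9 at the transition state of the substituted carbon at nitrogen path. And do the two products set the paths apart? The reaction energy in electronic energy between the separate, relaxed molecules of the two sides at ωB97M-V/def2-TZVP//B3LYP-D3(BJ)/def2-SVP in the gas phase on the substituted carbon at carbon path, -65.9 kcal/mol, and that on the substituted carbon at nitrogen path, -66.0 kcal/mol, are about the same.

One comparison remains, on the energies from the geometry optimisations themselves. The barrier in electronic energy above the separated molecules at B3LYP-D3(BJ)/def2-SVP in the gas phase on the substituted carbon at carbon path, 6.9 kcal/mol, is higher than that on the substituted carbon at nitrogen path, -1.0 kcal/mol.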